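`Cl[C:8]#[N+:9][O-:2].COc1ccc(C[C:6]#[CH:3])cc1`

As drawn, a chlorine atom sits on C8 of `Cl[C:8]#[N+:9][O-:2]`, at one end of the chain C8, N9, O2, with a formal positive charge on N9 and a formal negative charge on O2. The other reactant, `COc1ccc(C[C:6]#[CH:3])cc1`, has a carbon-carbon triple bond, C6-C3: the terminal carbon C3 bears one hydrogen, and C6 bears a methylene group that links it to a benzene ring with a methoxy group para to that link. The step as drawn is `Cl[C:8]#[N+:9][O-:2].COc1ccc(C[C:6]#[CH:3])cc1>>COc1ccc(C[c:6]2[c:8](Cl)[n:9][o:2][cH:3]2)cc1`. As drawn, from left to right, this step is a 1,3-dipolar cycloaddition of a nitrile oxide to an alkyne. The product is an isoxazole, a five-membered ring of O2, N9, C8, C6 and C3, and it holds every atom of both reactants. Two bonds are new on the product side. C8-C6 joins the chlorine-bearing carbon of the nitrile oxide to the alkyne carbon that carries the methylene group. O2-C3 joins the oxygen to the alkyne carbon that carries the hydrogen. No bond is gone outright in the drawing: C8-N9, triple on the reactant side, is a double bond of the ring on the product side, and C6-C3, triple in the alkyne, is a double bond of the ring as well. The formal charges on N9 and O2 are absent from the product. C8 and C6 are neighbours in the ring, so the chlorine atom and the methylene group stand on adjacent ring carbons, and the carbon bonded to O2 is the one bearing hydrogen. One set of geometries, optimised at B3LYP-D3(BJ)/def2-SVP, serves both levels; each reaction energy is taken between the separate, relaxed molecules of the two sides; electronic energies in the gas phase are used throughout. This step's reaction energy is -85.1 kcal/mol at B3LYP/def2-SVP and -91.9 kcal/mol at B3LYP-D3(BJ)/def2-SVP; the shift is -6.8 kcal/mol. Within the class, over 231 counted steps, the shift has its median at -7.0 kcal/mol; -8.5 kcal/mol to -5.4 kcal/mol holds eight of ten; this step is among those counted and lies inside that span. Given a further step of the class, the estimate of the reaction energy at B3LYP-D3(BJ)/def2-SVP is the value at B3LYP/def2-SVP less 7.0 kcal/mol, with a margin of 1.6 kcal/mol (how far that span reaches from its median); that margin is on the change of level alone. Worked on this step, -85.1 kcal/mol less 7.0 kcal/mol makes -92.1 kcal/mol; the value computed at B3LYP-D3(BJ)/def2-SVP is -91.9 kcal/mol; the two values lie 0.2 kcal/mol apart, inside the margin.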